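`[RhH2+:6]<-1<-2(<-[P:3](C)(c3ccccc3[P:4]1(C)C)C)(<-[CH2:2]=[CH:5]2c1n(COCCO)c(=O)[nH]c(c1C)=O)<-[OH]C`

Let me start with what stays the same on both sides of this step. The six-membered ring with its two carbonyls and its methyl comes through untouched. Its nitrogen next to the attachment point keeps the side chain ending in an alcohol, and the other nitrogen, between the carbonyls, keeps its hydrogen. P3 and P4, each with two methyl groups, stay joined through a benzene ring and still form a five-membered chelate ring with Rh6. Rh6 also keeps its second hydrogen.

Here is the step: `[RhH2+:6]<-1<-2(<-[P:3](C)(c3ccccc3[P:4]1(C)C)C)(<-[CH2:2]=[CH:5]2c1n(COCCO)c(=O)[nH]c(c1C)=O)<-[OH]C>>[RhH+:6]<-1([C@@H:5](c2n(COCCO)c([nH]c(c2C)=O)=O)[CH3:2])(<-[P:3](C)(c2ccccc2[P:4]1(C)C)C)<-[OH]C`.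

Energies and structures come from a neural network potential named OrbMol v2. In the starting complex Rh6 bears bis(dimethylphosphino)benzene and methanol. Beside these sit H6, bonded to the metal, and the alkene C2 and C5, held side-on, with the ring attached at C5. As drawn, the step is an insertion of an alkene into one rhodium-hydrogen bond of a cationic dihydride. C2-H6 forms, and Rh6-H6 and Rh6-C2 pass into an agostic contact. On the product side C5 is bonded to Rh6 and C2 ends as a methyl group.

The drawing leaves several things open. Must the alkene turn before H6 can move? Does Rh6 let go of H6 and C2 entirely? What charge does the whole carry? The alkene starts lined up with the bond from Rh6 to H6, so no turn is in the barrier. At the end H6 and C2 are held by Rh6 in an agostic contact that is not drawn. The complex is a cation with one charge, taken without a counterion.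

How does the shape change across the three points? Take the carbons first. C5-C2 is 1.38 Å before the step, 1.41 Å at the transition state and 1.48 Å after the step. After the step C2-H6 stands at 1.20 Å. The saddle-point length of C2-H6 is left out, as the method fixes it less well. Now the metal and its hold on the moving atoms. Rh6-H6 comes to 1.60 Å at the transition state, against 1.58 Å before the step and 1.77 Å after the step. Before the step Rh6-C2 is 2.28 Å, at the saddle point 2.25 Å, after the step 2.29 Å. Rh6-C5 is 2.23 Å in the transition structure and 2.12 Å after the step. Before the step the angle C5-Rh6-H6 is about 100°, at the transition state about 85°, after the step 70°. And do the two phosphorus atoms stay put? Rh6-P3 moves from 2.37 Å through 2.35 Å at the saddle point to 2.27 Å, and at the transition state Rh6-P4 reads 2.28 Å; it is 2.24 Å before the step and 2.33 Å after the step.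

What does all this cost? OrbMol v2 approximates ωB97M-V/def2-TZVPD; a small network taught at that level on like steps corrected its electronic energies. The electronic energies include no zero-point energy, while a hydrogen moves in this step. Counting starts at the first minimum, in gas-phase electronic energy. The step has a barrier that comes to 1.5 kcal/mol. One initial conformer stands behind the barrier. The step ends 3.6 kcal/mol below its start, and that leaves 5.1 kcal/mol for the reverse step. Keep two caveats beside these figures. In one direction, forward or back, the barrier is near the error of the method. Forms with the ligands rearranged were not computed.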